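Consider the rearrangement `[H]/N=[C:3]1\O[C:6](C)=[CH:9][C:2]1=C>>[H]/N=[C:3]1\O[C:6]1(C)[CH:9]=[C:2]=C`, in which one molecule gives one molecule. How high is the barrier, and how long are the forming C3-C6 bond and the breaking C3-C2 bond at the transition state? On the convention of the answer: barriers are counted from the reactant as the data set optimised it on its own; unless something else is named they are given in electronic energy, in the gas phase, at B3LYP-D3/TZVP. The energies are the RGD1 data set's own, at B3LYP-D3/TZVP; the set assigned the saddle point to this reaction with a trained classifier and reports no path followed from it at a DFT level; bond orders and charges are ours, at B3LYP-D3(BJ)/def2-SVP on the data set's geometries.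

Which bonds change? In the reactant `[H]/N=[C:3]1\O[C:6](C)=[CH:9][C:2]1=C`, the imine carbon C3 belongs to a five-membered ring made of C3, the oxygen, C6, C9 and C2. C6 bears a methyl group and C2 bears an exocyclic methylene group. In the product `[H]/N=[C:3]1\O[C:6]1(C)[CH:9]=[C:2]=C`, C3 is bonded to C6. Between the two drawings C3-C6 forms and C3-C2 breaks. The C6-C9 bond drops to a single bond, and C2-C9 rises to a double bond, so C9, C2 and the former methylene carbon make up an allene chain. What remains of the ring holds three atoms: C3, the oxygen and C6.

What kind of transition state is this? The reacting atoms C3, C2, C9 and C6 form a ring of four atoms, with C3 exchanging one neighbour for another across the three-carbon unit.

What would one expect from the structures alone? The forecaster reasoned that the product gives up the extended conjugation of the reactant for a small ring and a cumulated chain, so the step should cost much energy. The forecaster argued, mistakenly, that a migrating carbon could not ease such a shift through its own orbitals (carbon can in principle do so, by using both lobes of a p orbital), and it pictured C3 held by two long partial bonds above an allylic fragment. The forecaster thought that the nitrogen, the oxygen and the methyl group would stabilise radical character somewhat, and it expected this to bring the barrier down only slightly. The breaking bond was expected to be stretched a little beyond the forming one.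

How do the two sides compare in energy? The calculation gives a reaction energy of 46.1 kcal/mol in electronic energy at B3LYP-D3/TZVP in the gas phase (between the molecules of the two sides, each as the data set optimised it on its own).

How high is the barrier? For the forward step the calculation gives a barrier of 98.9 kcal/mol in electronic energy at B3LYP-D3/TZVP in the gas phase (above the reactant as the data set optimised it on its own). On the height: the blind forecast of 55.0 kcal/mol for the barrier in electronic energy at B3LYP-D3/TZVP in the gas phase (above the reactant as the data set optimised it on its own) came out 43.9 kcal/mol too low. For the way back the calculation gives a reverse barrier of 52.8 kcal/mol in electronic energy at B3LYP-D3/TZVP in the gas phase (above the product as the data set optimised it on its own).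

How long are the two partial bonds? In the calculated geometry, C3-C6 at the transition state, 1.75 Å, is shorter than C3-C2, 2.09 Å. On the forming bond: the blind forecast of 2.05 Å for C3-C6 at the transition state came out 0.30 Å too long. On the breaking bond: the forecast of 2.15 Å for C3-C2 came out 0.06 Å too long, which counts as a hit.

How much bonding do these distances carry? A word on the scheme: bond orders are Wiberg bond orders in the IAO basis and charges are IAO charges, at B3LYP-D3(BJ)/def2-SVP on the data set's geometries. The calculation gives a bond order of 0.54 for C3-C6 at the transition state and a bond order of 0.36 for C3-C2. For the two bonds of the three-carbon unit it gives a bond order of 1.59 for C2-C9 and a bond order of 1.26 for C6-C9.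

Where does the saddle point stand between the two sides? By the bond orders, the two forming and breaking bonds have made 61% of their change in bond order on average, and this is a late transition state.

Answer: a barrier of 98.9 kcal/mol in electronic energy at B3LYP-D3/TZVP in the gas phase (above the reactant as the data set optimised it on its own); C3-C6 at 1.75 Å and C3-C2 at 2.09 Å at the transition state.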